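At the reactant end of the path no bond has started to change, and the molecule in front of us is the allylic selenoxide `C[Se@@](=O)C/C=C/c1ccoc1`. Written with labels on the atoms that react, the whole change runs `C[Se@@:7](=[O:9])[CH2:3]/[CH:4]=[CH:5]/c1ccoc1>>C[Se:7][O:9][C@@H:5](c1ccoc1)[CH:4]=[CH2:3]`. The step drawn here, read from left to right, is a [2,3]-sigmatropic rearrangement of an allylic sulfoxide or selenoxide (the Mislow-Evans type).

Start with selenium. Se7 carries three groups in the reactant: a methyl group, the oxygen O9, drawn with a double bond, and the allyl chain, attached through its methylene carbon C3. Selenium is drawn as a stereocentre here. Along the chain, C3 has two hydrogens and is joined to C4. C4 has one hydrogen and is double-bonded to C5, and that double bond is drawn trans. C5 has one hydrogen and a furan ring, a five-membered ring with one oxygen. The ring is attached through a carbon that has no bond to the ring oxygen. The two ends of the reacting chain therefore differ in what they bear: C3 has hydrogens alone on it, while C5 has the ring.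

Now go across to the product, `[CH2:3]=[CH:4][C@@H:5]([O:9][Se:7]C)c1ccoc1`. O9 has moved to the other end of the chain. C5-O9 forms: this new bond joins the oxygen to the carbon that bears the furan ring. C3-Se7 breaks, and the methylene carbon comes away from selenium. C4-C3 rises to a double bond, C5-C4 drops to a single bond, and Se7-O9 drops to a single bond. One bond forms and one breaks; the other three stay in place and change their order.

In the product Se7 carries two groups, the methyl group and O9, and O9 links it to C5. C5 bears O9, the furan ring, one hydrogen and C4, and it is drawn as a stereocentre. C4 keeps its one hydrogen, and C3 is now a methylene end on a terminal double bond. The methyl group and the furan ring stand outside the list of bonds that change.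

At the saddle point the reacting atoms C3, C4, C5, O9 and Se7 form a ring of five atoms. What remains is where that saddle point lies on the path between these two ends.

At B3LYP-D3(BJ)/def2-SVP in the gas phase: electronic energies, counted from the minimum at the reactant end of the path; a bond's progress is the share made of its change in Wiberg bond order between the path's two ends. This step's barrier is 8.5 kcal/mol and its reaction energy -11.9 kcal/mol. At the saddle point C5-O9 measures 2.12 Å (bond order 0.31) and C3-Se7 measures 2.60 Å (bond order 0.34). There the two forming and breaking bonds have come 44% of their way on the mean; in its class, 43 steps computed alike, the median is 45% and eight of ten lie between 39% and 48%: this step lies inside that span. Of these steps the half with a reaction energy of -10.6 kcal/mol or under has its saddle points at a median of 42%, the other half at 47%: in this class the bonds have come less far at the saddle points of the more downhill steps; this step is of the more downhill half. Three classes, computed alike and ordered by their median reaction energies, each with that median and, behind it, the median of how far the bonds have come at its saddle points: a diimide reduction of an alkene, 229 steps: -71.4 kcal/mol, 21%; this step's class, 43 steps: -10.6 kcal/mol, 45%; a loss of carbon dioxide from a 1,3,4-oxathiazol-2-one to a nitrile sulfide, 144 steps: +8.4 kcal/mol, 62%. On a next step of this step's class allow for 6 points to either side of the class's median: eight of ten or more of its steps lie within that; less far the more downhill that next step is. This step's barrier is better taken from ωB97M-V/def2-TZVP, which on the same geometries gives 16.5 kcal/mol. At ωB97M-V/def2-TZVP the median reaction energy for this step's class would be about -2 kcal/mol in place of -10.6 kcal/mol. At ωB97M-V/def2-TZVP the median reaction energy for the loss of carbon dioxide from a 1,3,4-oxathiazol-2-one to a nitrile sulfide would be about +17 kcal/mol in place of +8.4 kcal/mol.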